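Notes on this step, read off the drawing: `C[Si](C)(C)C[C:6]([S:2][CH2:7][CH:8]=[CH2:1])=[CH2:4]>>C[Si](C)(C)C[C:6](=[S:2])[CH2:4][CH2:1][CH:8]=[CH2:7]`. A trimethylsilylmethyl group sits on C6, and that same carbon also carries S2 and the double bond to C4. The step drawn here, read from left to right, is a Claisen-type [3,3]-sigmatropic rearrangement of an allyl vinyl or allyl aryl ether, sulfide or amine.

The reactant `[CH2:1]=[CH:8][CH2:7][S:2][C:6](=[CH2:4])C[Si](C)(C)C` is an open-chain sulfide: S2 bridges two carbons, C6 on the vinyl side and C7 on the allyl side, and bears nothing else. On the vinyl side, C4 is a bare methylene end with two hydrogens. On the allyl side, C7 is a methylene with two hydrogens, C8 is a methine with one hydrogen, and C1 is a methylene end with two hydrogens. The silicon stands one carbon away from C6, on an unlabelled methylene, and none of its bonds changes in this step. The six reacting atoms run C4, C6, S2, C7, C8, C1 along the chain, and the silylmethyl group is the one substituent on them.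

The two ends of that chain are C4 and C1: C4-C1 forms, the one new carbon-carbon bond. S2-C7 breaks, the one bond lost. C6-S2 rises to a double bond, and C7-C8 rises to a double bond. C4-C6 drops to a single bond, and C8-C1 drops to a single bond. At the saddle point these six atoms stand in a ring, in a boat shape.

The product `[CH2:7]=[CH:8][CH2:1][CH2:4][C:6](=[S:2])C[Si](C)(C)C` is an open-chain thioketone: C6 now bears a doubly bonded sulfur, the silylmethyl group and C4, and the new link joins two methylenes, C4 and C1, with a terminal vinyl group at C8 and C7.

Gas phase, electronic energies, barriers from the reactant at its lowest located minimum; the geometries come from B3LYP-D3(BJ)/def2-SVP. At B3LYP-D3(BJ)/def2-SVP this step's barrier is 23.4 kcal/mol, at ωB97M-V/def2-TZVP 31.2 kcal/mol: a move by +7.8 kcal/mol. That move has a median of +6.1 kcal/mol in its class (2,091 steps computed alike) and runs from +4.8 kcal/mol to +7.6 kcal/mol in eight of ten: this step lies over the upper end of that span. For a next step of this class computed alike: add the class's median to the barrier at B3LYP-D3(BJ)/def2-SVP and allow for 1.5 kcal/mol: so near the sum came to the barrier at ωB97M-V/def2-TZVP in eight of ten or more of these steps. Tried on this step: 29.5 kcal/mol expected, 31.2 kcal/mol found at ωB97M-V/def2-TZVP: off by 1.7 kcal/mol, outside the allowance.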